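A: The forecaster's first thought on seeing `C[C:5](=O)[N+:1](N)([O-:4])[CH2:3]C` and `C[C:5](=O)[N:1](N)[O:4][CH2:3]C` was of an ethyl group that would slide from the charged nitrogen to the oxide oxygen next to it. As drawn, C3-N1 breaks and C3-O4 forms, and N1 and O4 are bonded to each other on both sides of the arrow.

B: What did that suggest for the geometry at the top?

A: The forecaster pictured C3 bridging N1 and O4 in a tight arrangement. It reasoned that the two partial bonds to C3 could not stretch out, since their other ends stay joined. It expected the breaking bond to be the longer of the two, since to the forecaster a carbon-nitrogen bond is by nature longer than a carbon-oxygen bond.

B: And the height of the barrier?

A: The forecaster argued that sliding a saturated carbon across a single bond would be electronically unfavourable, so the climb should exceed that of an ordinary polar substitution. It thought the amino and acetyl groups on N1 would help the nitrogen take up its new lone pair, and that this should bring the climb down somewhat. The primary ethyl carbon was thought to offer little help.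

B: Where along the path did it place the saddle point?

A: The forecaster judged that the neutral product should be the more stable end, which might pull the saddle point toward the reactant. It concluded that the bridged geometry would keep the lengths balanced, so the position should be central.

B: Then the optimised structures. Start with the bond to nitrogen.

A: The starting minimum has a C3-N1 distance of 1.52 Å at the reactant end of the path, and at the top the calculation finds a C3-N1 distance of 1.88 Å at the transition state. On that length, the forecast of 2.10 Å for C3-N1 came out 0.22 Å too long.

B: And the bond to oxygen?

A: The saddle point shows a C3-O4 distance of 1.96 Å, on the way to a C3-O4 distance of 1.43 Å at the product end of the path. The blind forecast of 2.00 Å for C3-O4 at the transition state came out 0.04 Å too long, which counts as a hit. The guess that the breaking bond would be the longer of the two did not hold: at the saddle point C3-N1 is the shorter.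

B: How is the motion through the saddle point shared out?

A: The structure has a single imaginary frequency of 892i cm-1. Within that mode C3-N1 makes up 64% of the stretching of the two forming and breaking bonds in the imaginary mode, and C3-O4 makes up 36% of the stretching of the two forming and breaking bonds in the imaginary mode.

B: How far have the bonds come in bond order?

A: A word on definitions: the charges are IAO charges and the bond orders are of Wiberg's kind, in the IAO basis, at B3LYP-D3(BJ)/def2-SVP. By that count C3-N1 has covered 52% of the way to its product bond order at the transition state, and C3-O4 has covered 30% of the way to its product bond order. Over both, on average the two forming and breaking bonds stand at 41% of their change in bond order. As to position, the blind forecast that the transition state would be central holds: the saddle point is central.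

B: That leaves the energies.

A: For these, the level is ωB97M-V/def2-TZVP//B3LYP-D3(BJ)/def2-SVP in the gas phase and the energies are given in electronic energy, unless something else is named; a barrier is counted from the minimum at the reactant end of the path. The rearrangement comes with a -24.9 kcal/mol reaction energy in electronic energy between the minima at the two ends of the path at ωB97M-V/def2-TZVP//B3LYP-D3(BJ)/def2-SVP in the gas phase. The climb comes out as a barrier of 53.0 kcal/mol in electronic energy above the minimum at the reactant end of the path at ωB97M-V/def2-TZVP//B3LYP-D3(BJ)/def2-SVP in the gas phase. Against this figure, the blind forecast of 38.0 kcal/mol for the barrier in electronic energy above the minimum at the reactant end of the path at ωB97M-V/def2-TZVP//B3LYP-D3(BJ)/def2-SVP in the gas phase came out 15.0 kcal/mol too low.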